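Start with what hangs on the reacting atoms, straight off the drawing: `CC[C:3]#[N+:6][CH2-:5].C[C:4]#[C:7]c1cccc(F)c1>>CC[C:3]1=[N:6][CH2:5][C:7](c2cccc(F)c2)=[C:4]1C`. As drawn, from left to right, this step is a 1,3-dipolar cycloaddition of a nitrile ylide to an alkyne.

Note to self on the ylide: it is a chain of three atoms, C3, N6 and C5. C3 carries an ethyl group and is tied to N6 by a triple bond. N6 has the formal plus charge. C5 is a methylene end with the formal minus charge, joined to N6 by a single bond. The alkyne is unsymmetrical: C4 carries a methyl group, C7 carries a phenyl ring with fluorine in the meta position, and neither alkyne carbon has a hydrogen.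

Two bonds form, and each joins one end of the ylide chain to one alkyne carbon. C3-C4 links the ethyl-bearing carbon to the methyl-bearing carbon. C5-C7 links the methylene end to the aryl-bearing carbon. Watch the pairing here: ethyl end to methyl end, methylene end to aryl end.

What is new in the product is a five-membered ring made of C3, C4, C7, C5 and N6, with the formal charges gone. C3 is now double-bonded to N6. C4-C7 is a ring double bond carrying the methyl and aryl groups, and C5 is a ring methylene between N6 and C7.

Electronic energies in the gas phase, barriers from the separated molecules; both levels on geometries from B3LYP-D3(BJ)/def2-SVP. This step's barrier is 13.0 kcal/mol at B3LYP/def2-SVP and 5.8 kcal/mol at B3LYP-D3(BJ)/def2-SVP: it moves by -7.2 kcal/mol. The 143 steps of its class computed alike show -6.3 kcal/mol in the median for that change, eight of ten between -9.1 kcal/mol and -5.2 kcal/mol: this step lies inside that span. With the median of the class added, the barrier at B3LYP/def2-SVP met the one at B3LYP-D3(BJ)/def2-SVP within 2.8 kcal/mol in eight of ten or more of the counted steps; the same sum and allowance serve for a next step computed alike. With nothing added this step's barriers at B3LYP/def2-SVP and at B3LYP-D3(BJ)/def2-SVP lie 7.2 kcal/mol apart; with the median added the sum reads 6.7 kcal/mol and misses by 0.9 kcal/mol: within the allowance. This step does not belong to the 143 steps counted.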